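`C[N:5]=[N+:1]=[N-:3].COCC[C:8]#[CH:9]>>COCC[c:8]1[n:5](C)[n:1][n:3][cH:9]1`

`C=CC[N:5]=[N+:1]=[N-:3].COCC[C:8]#[CH:9]>>C=CC[n:5]1[n:1][n:3][cH:9][c:8]1CCOC`

The pair shown is made of two reactions of a single class: from left to right as drawn, a 1,3-dipolar cycloaddition of an azide to an alkyne each time.

The single change between the two structures is the group on N5: a methyl group in the methyl member, an allyl group in the allyl member. On the left-hand side of each reaction stand two separate molecules. One is the azide, a chain of three nitrogen atoms, N5, N1 and N3, with N1 formally positive and N3 formally negative. The other, common to both members, is a terminal alkyne whose triple bond joins C8 and C9; C8 bears a methoxyethyl chain and C9 a hydrogen atom. On the right-hand side stands one molecule, with a ring of five atoms: N5, N1, N3, C9 and C8. In both members the right-hand side has two bonds that the left-hand side lacks, N5-C8 and N3-C9. Gone are the triple bond C8-C9 and the double bonds N5-N1 and N1-N3; each of these atom pairs stays joined by a ring bond. The formal charges on N1 and N3 are gone as well. The changed group sits directly on N5, an atom whose bonds change, on both sides of each reaction. On the right-hand side N5 is bonded to C8. In the allyl member the group is attached through its methylene carbon, and its carbon-carbon double bond stands further off from N5.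

The structures of reactants and products were optimised once, in the gas phase, and both media use them; a difference of 1.0 kcal/mol or less is too close to call; above that, the lower reaction energy is the more negative or less positive one; for both members the reaction energy is taken between the separate, relaxed molecules of the two sides, right-hand side less left-hand side; the reaction energies compared are electronic ones, from the single level B3LYP-D3(BJ)/def2-SVP.

In the gas phase the methyl member shows a reaction energy of -77.3 kcal/mol, the allyl member one of -76.2 kcal/mol: a difference of 1.1 kcal/mol, and the methyl member lies lower.

The methyl member's reaction energy in a conductor-like polarizable continuum model of toluene amounts to -78.1 kcal/mol, the allyl member's to -77.3 kcal/mol: a difference of 0.8 kcal/mol, too close to call.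

On paper, the allyl member's reaction forwards and the methyl member's backwards add up to an exchange, whose energy is the allyl member's reaction energy less the methyl member's.

The methyl member's reaction energy shifts by -0.8 kcal/mol between the gas phase and the conductor-like model of toluene; the allyl member's shifts by -1.1 kcal/mol; with its sign, the difference is +1.1 kcal/mol before and +0.8 kcal/mol after the change, 0.3 kcal/mol apart.

From 327 reactions of this class 420 pairs were formed and counted: the median shift of a reaction energy is 0.6 kcal/mol in size, the median change of a difference 0.2 kcal/mol; eight in ten differences change by 0.6 kcal/mol or less; of 264 pairs with a lower member in the gas phase, that member is still the lower in the conductor-like model of toluene in 237, the other one in none, and the call is too close in 27; that count includes this pair.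

If a further pair from the class is to be judged, the difference in the gas phase is kept as the estimate in the conductor-like model of toluene, with 0.6 kcal/mol either way covering eight cases out of ten; of the 264 ranked pairs the ranking survives in 237; single reaction energies are shifted at least twice as much, 0.6 kcal/mol against 0.2 kcal/mol in the median; what is measured is the change of medium, not the error of the continuum model.

Held against that rule, this pair's difference changes by 0.3 kcal/mol, within the rule's 0.6 kcal/mol; the methyl member lies lower in the gas phase, while in the conductor-like model of toluene no lower member can be named.

How often such an estimate holds was counted on some computed cases of the class; for further cases it may hold less often.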